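Question: for the ring closure `COC[N:4]=[N+:8]=[N-:7].CN(C)[CH:3]=[CH2:5]>>COC[N:4]1[N:8]=[N:7][C@@H:3](N(C)C)[CH2:5]1`, how high is the barrier, how long are the two new bonds at the transition state, and where on the path does that transition state lie?

The forecaster saw the drawn structures, the bonds that change, the level and the medium, and saw nothing of the calculation's numbers. What the structures show is quickly read. Partner A is `COC[N:4]=[N+:8]=[N-:7]`, which bears N4, N7 and N8, and partner B is `[CH2:5]=[CH:3]N(C)C`, which bears C3 and C5. In partner A the three nitrogen atoms stand in a row, N4 carrying the methoxymethyl group and N7 standing at the free end. In partner B the dimethylamino group stands on C3, and C5 is the methylene end of the double bond. N4-C5 forms and N7-C3 forms, so a five-membered ring closes in the product.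

The forecaster reasoned that the dimethylamino group pushes electron density onto C5. It reasoned that the filled orbital of the double bond would interact mainly with an empty orbital of the three-nitrogen unit. Charge flow from C5 toward N4 was expected to be the main event, so N4-C5 should be the tighter of the two contacts at the transition state. N7-C3 was expected to stay long, since the forecaster thought C3 a poor partner for the nitrogen. For the barrier the forecaster argued from two sides. The pairing of the two partners should make the climb easy for a reaction of this kind. The forecaster judged that the orientation asked about would be less than the best electronic pairing, so the barrier should not be very low either. The forecaster assumed that the reaction would release much energy, two new single bonds replacing two pi bonds, and it inferred that the transition state would come at a point where both new bonds are still long.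

Now the optimised saddle point, whose reacting atoms form a ring of five atoms. It has a single imaginary frequency of 377i cm-1. The contact at the methylene end comes out as N4-C5 at 2.06 Å at the transition state, and the forecast of 2.05 Å for N4-C5 came out 0.01 Å too short, which counts as a hit. At the carbon that bears the amino group the calculation finds N7-C3 at 2.22 Å. For this second contact, the forecast of 2.40 Å for N7-C3 came out 0.18 Å too long.

How far have the bonds come? A word on definitions: bond orders are Wiberg bond orders in the IAO basis and charges are IAO charges, at B3LYP-D3(BJ)/def2-SVP. N4-C5 stands at 39% of its change in bond order at the transition state, and N7-C3 stands at 35% of its change in bond order. On average the two forming bonds stand at 37% of their change in bond order. On the place of the saddle point along the path, the blind forecast that the transition state would be early holds: the transition state is early.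

The energies remain, and their convention comes with them: energies are given in electronic energy at ωB97M-V/def2-TZVP//B3LYP-D3(BJ)/def2-SVP in the gas phase, unless something else is named, and a barrier is counted from the complex of the two partners. The product side lies at a -22.3 kcal/mol reaction energy in electronic energy between the minima at the two ends of the path at ωB97M-V/def2-TZVP//B3LYP-D3(BJ)/def2-SVP in the gas phase. A look at the two partners separately shows where the cost arises: the 25.9 kcal/mol of electronic energy to distort partner A, the 8.4 kcal/mol of electronic energy to distort partner B and the electronic interaction energy of -17.0 kcal/mol between them add up to the barrier of 17.3 kcal/mol in electronic energy above the separated molecules at B3LYP-D3(BJ)/def2-SVP in the gas phase. The climb that the question asks for is a barrier of 28.7 kcal/mol in electronic energy above the complex of the two partners at ωB97M-V/def2-TZVP//B3LYP-D3(BJ)/def2-SVP in the gas phase. The blind forecast of 17.0 kcal/mol for the barrier in electronic energy above the complex of the two partners at ωB97M-V/def2-TZVP//B3LYP-D3(BJ)/def2-SVP in the gas phase came out 11.7 kcal/mol too low.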